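`O=[C:5]=[CH:7]F.N#Cc1cccc([CH:9]=[O:4])c1`

Two bonds have to be made here, C7-C9 and C5-O4, and nothing has to be broken outright: C7-C5 drops to a single bond and C9-O4 drops to a single bond. The ketene `O=[C:5]=[CH:7]F` brings C5 and C7. C5 is double bonded to its own oxygen as well as to C7, and C7 carries the fluorine and one hydrogen. The aldehyde `N#Cc1cccc([CH:9]=[O:4])c1` brings C9 and O4. C9 carries one hydrogen and a benzene ring, and that ring has a cyano group in the meta position. No bond of the benzene ring or of the cyano group changes. The whole change, drawn for the cis lactone, is `O=[C:5]=[CH:7]F.N#Cc1cccc([CH:9]=[O:4])c1>>N#Cc1cccc([C@H:9]2[C@@H:7](F)[C:5](=O)[O:4]2)c1`.

In the product C5 holds the lactone carbonyl, O4 is the ring oxygen, C7 keeps the fluorine and C9 keeps the aryl ring. Seen as a drawing, the product has a four-membered ring. C7 and C9 are both stereocentres.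

Both paths make the same bonds from the same two molecules. They go by the name of the product: the cis lactone `N#Cc1cccc([C@@H:9]2[O:4][C:5](=O)[C@@H:7]2F)c1` on one path and the trans lactone `N#Cc1cccc([C@H:9]2[O:4][C:5](=O)[C@@H:7]2F)c1` on the other. The two drawings differ at C9 alone, in the mark of that stereocentre. For anyone who wants one of these two lactones, that is the whole question, and three things are open. Where on the way from the separated molecules does each transition state stand? How high is the barrier on each path? And what, at the two transition states, tells the cis lactone path from the trans lactone path?

Start with what the two paths share. Two measures follow the change along each path, and the bond orders are of Wiberg's kind, in the IAO basis and the charges are IAO charges, at B3LYP-D3(BJ)/def2-SVP. Each path runs from the same pair of molecules to its own saddle point, and the transition state is early in both paths. Set side by side at that point, the two paths are about the same in the share of its change in bond order that C7-C9 has made, the share of its change in bond order that C5-O4 has made, the charge on C5 and the charge on C9, all at the transition state.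

Then come the energies, the part a chemist choosing between the two lactones turns to. For these, barriers are counted from the separated molecules; unless something else is named they are given in electronic energy, in the gas phase, at ωB97M-V/def2-TZVP//B3LYP-D3(BJ)/def2-SVP. Comparing products with starting molecules, the reaction energy in electronic energy between the separate, relaxed molecules of the two sides at ωB97M-V/def2-TZVP//B3LYP-D3(BJ)/def2-SVP in the gas phase on the cis lactone path, -41.3 kcal/mol, and that on the trans lactone path, -41.6 kcal/mol, are about the same.

Now the barriers on the two paths. In the calculation, going from the cis lactone path to the trans lactone path lowers the barrier in electronic energy above the separated molecules at ωB97M-V/def2-TZVP//B3LYP-D3(BJ)/def2-SVP in the gas phase by 1.4 kcal/mol, from 13.1 kcal/mol to 11.7 kcal/mol. On these barriers, the trans lactone path is favoured over the cis lactone path, of the paths computed. For comparison, the barrier in electronic energy above the separated molecules at B3LYP-D3(BJ)/def2-SVP in the gas phase on the trans lactone path, 6.3 kcal/mol, is lower than that on the cis lactone path, 7.9 kcal/mol.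

That leaves the atoms where the two saddle points part. O4 is the oxygen of the aldehyde, the partner of C5 in the new bond. C7 is the fluorine-bearing carbon of the ketene, the partner of C9. At O4, the charge on O4 at the transition state of the cis lactone path, -0.39 e, is more negative than that at the transition state of the trans lactone path, -0.34 e. At C7, the charge on C7 at the transition state of the trans lactone path, -0.04 e, is more negative than that at the transition state of the cis lactone path, -0.01 e.

Which way does the charge on O4 go with the barrier in these two paths?

In this pair the lower barrier in electronic energy above the separated molecules at ωB97M-V/def2-TZVP//B3LYP-D3(BJ)/def2-SVP in the gas phase goes with the less negative charge on O4 at the transition state.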